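Student: How high is the barrier for `C/[N:1]=[C:4](\c1ccc(OC(F)(F)F)cc1)[N:9]=[N+:5]=[N-:6]>>C[n:1]1[c:4](-c2ccc(OC(F)(F)F)cc2)[n:9][n:5][n:6]1`, and what does its transition state look like?

Tutor: The forecaster's first thought on seeing the structures was that electron pairs would shift in a cycle along the chain N1, C4, N9, N5, N6. Before we follow that thought, let us read what is drawn.

As drawn, from left to right, this step is an azide-tetrazole ring closure.

On the left, N1 carries the methyl group and is doubly bonded to C4. C4 also carries the aryl ring with its trifluoromethoxy group, and the azide chain runs from N9 through N5 to N6. On the right stands a five-membered ring of four nitrogens and one carbon. The new bond is N1-N6.

Now back to the forecaster. It reasoned that the lone pair on N1 would be the attacking end. It reasoned too that this lone pair should point toward the azide chain, with the methyl group on the far side of the double bond. N6 was thought to be the site that would accept the electrons. The forecaster judged that the trifluoromethoxy group would slightly dampen donation from N1. It reasoned that the same group would help the azide end carry negative character, and that the two effects should roughly balance. The azide would also have to turn about C4-N9 from its extended arrangement into a bent one, and that cost should be part of the barrier. The forecaster concluded that the barrier would resemble that of a plain azide of the same kind. The forecaster pictured the new bond as partly made and the azide angle as starting to bend, with the transition state at the centre of the path. It also guessed a figure for the N1-N6 separation at that point.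

Now take the climb itself. Energies are given in electronic energy at ωB97M-V/def2-TZVP//B3LYP-D3(BJ)/def2-SVP in the gas phase, unless something else is named, and a barrier is counted from the reactant at its lowest located minimum. The calculation gives a barrier in electronic energy above the reactant at its lowest located minimum at ωB97M-V/def2-TZVP//B3LYP-D3(BJ)/def2-SVP in the gas phase that comes to 13.9 kcal/mol. The blind forecast of 18.0 kcal/mol for the barrier in electronic energy above the reactant at its lowest located minimum at ωB97M-V/def2-TZVP//B3LYP-D3(BJ)/def2-SVP in the gas phase came out 4.1 kcal/mol too high. The path runs in one stage, through a saddle point with a single imaginary frequency of 282i cm-1. Across the whole step, the computed balance is a reaction energy in electronic energy between the separate, relaxed molecules of the two sides at ωB97M-V/def2-TZVP//B3LYP-D3(BJ)/def2-SVP in the gas phase that comes to -23.1 kcal/mol.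

Next, look at the new bond. The optimised structure has N1-N6 at 2.19 Å at the transition state. The forecast of 2.05 Å for N1-N6 came out 0.14 Å too short, which counts as a hit. The closed ring then has N1-N6 at 1.35 Å at the product end of the path.

How far have the bonds come at the saddle point? By bond order is meant the Wiberg bond order in the IAO basis, by charge the IAO charge, at B3LYP-D3(BJ)/def2-SVP. On the two atoms of the new bond, the calculation places N1 with a charge of -0.32 e at the reactant end of the path and N1 with a charge of -0.25 e at the transition state. Its partner shows N6 with a charge of -0.13 e at the reactant end of the path and N6 with a charge of -0.08 e at the transition state. The new bond carries an N1-N6 bond order of 0.32, and N1-N6 stands at 23% of its change in bond order. Along the chain stand a C4-N9 bond order of 1.08, an N1-C4 bond order of 1.73 and an N5-N6 bond order of 2.21. The blind forecast that the transition state would be central does not hold: the saddle point is early.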